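The question is this: for the step `C[C:5](=[O:3])[N:7](c1cccc(F)c1)[SiH3:9]>>C/[C:5]([O:3][SiH3:9])=[N:7]\c1cccc(F)c1`, how high is the barrier, and what becomes of that number when the level of theory or the medium is changed?

The bond Si9-O3 has to form and the bond Si9-N7 has to break. In the same step, N7-C5 rises to a double bond and C5-O3 drops to a single bond. The drawn structures show the frame of this change. C5 carries a methyl group and is bonded to both O3 and N7, and N7 carries the fluorinated aryl ring on both sides of the arrow. The silicon atom Si9, with its three hydrogens, starts on N7 and ends on O3, the two atoms that flank C5.

The step drawn here, read from left to right, is a 1,3-shift of a silyl group from nitrogen to oxygen.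

Three questions are open. How high does the saddle point between these two structures lie? How does that figure respond when the energy is recomputed on the same geometries by other methods? And where does the step end?

For the answers, one convention comes first: energies are given in electronic energy at ωB97M-V/def2-TZVP//B3LYP-D3(BJ)/def2-SVP in the gas phase, unless something else is named, and a barrier is counted from the reactant at its lowest located minimum. For the saddle point of this step, the calculation finds a barrier of 10.6 kcal/mol in electronic energy above the reactant at its lowest located minimum at ωB97M-V/def2-TZVP//B3LYP-D3(BJ)/def2-SVP in the gas phase.

Now the geometries stay in place and the method of the energy is exchanged. In this comparison, on the geometries optimised at B3LYP-D3(BJ)/def2-SVP, the saddle point's and those of the minima on both sides, the barrier in electronic energy above the reactant at its lowest located minimum in the gas phase comes to 12.2 kcal/mol at B3LYP-D3(BJ)/def2-SVP, 11.2 kcal/mol at B3LYP-D3(BJ)/6-31G(d), 11.6 kcal/mol at B3LYP-D3(BJ)/def2-TZVP, 13.7 kcal/mol at M06-2X/6-311+G(d,p) and 10.6 kcal/mol at ωB97M-V/def2-TZVP.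

Each of these entries can also be set against the level of the geometries themselves. The first such comparison is this one: going from B3LYP-D3(BJ)/def2-SVP to B3LYP-D3(BJ)/6-31G(d)//B3LYP-D3(BJ)/def2-SVP, in electronic energy in the gas phase, moves the barrier, counted from the reactant at its lowest located minimum, by 1.0 kcal/mol, which counts as about the same. The second concerns a new basis set on the same functional: going from B3LYP-D3(BJ)/def2-SVP to B3LYP-D3(BJ)/def2-TZVP//B3LYP-D3(BJ)/def2-SVP, in electronic energy in the gas phase, moves the barrier, counted from the reactant at its lowest located minimum, by 0.6 kcal/mol, which counts as about the same. The third exchanges the functional as well: going from B3LYP-D3(BJ)/def2-SVP to M06-2X/6-311+G(d,p)//B3LYP-D3(BJ)/def2-SVP, in electronic energy in the gas phase, raises the barrier, counted from the reactant at its lowest located minimum, by 1.5 kcal/mol.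

The medium comes last, in two solvents with two continuum models each. For the first solvent, going from the gas phase to a conductor-like polarizable continuum model of acetonitrile at B3LYP-D3(BJ)/def2-SVP, in electronic energy, moves the barrier, counted from the reactant at its lowest located minimum, by 0.2 kcal/mol, which counts as about the same, and going from the gas phase to the SMD (solvation model based on density) continuum model of acetonitrile at B3LYP-D3(BJ)/def2-SVP, in electronic energy, moves the barrier, counted from the reactant at its lowest located minimum, by 0.6 kcal/mol, which counts as about the same. For the second solvent, going from the gas phase to a conductor-like polarizable continuum model of toluene at B3LYP-D3(BJ)/def2-SVP, in electronic energy, moves the barrier, counted from the reactant at its lowest located minimum, by 0.1 kcal/mol, which counts as about the same, and going from the gas phase to the SMD (solvation model based on density) continuum model of toluene at B3LYP-D3(BJ)/def2-SVP, in electronic energy, moves the barrier, counted from the reactant at its lowest located minimum, by 0.2 kcal/mol, which counts as about the same.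

That leaves the far end of the path, the structure with Si9 on O3.

The step has a reaction energy in electronic energy between the minima at the two ends of the path at B3LYP-D3(BJ)/def2-SVP in the gas phase that comes to 2.4 kcal/mol.

It also has a reaction energy in electronic energy between the minima at the two ends of the path at ωB97M-V/def2-TZVP//B3LYP-D3(BJ)/def2-SVP in the gas phase that comes to 0.8 kcal/mol.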